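Look at the labels in `COC(=O)[C:2]#[N+:9][N-:3]C.C=[C:4]=[CH2:8]>>C=[C:4]1[C:2](C(=O)OC)=[N:9][N:3](C)[CH2:8]1` and ask which bonds have to be made and broken: C2-C4 and N3-C8 have to be made, and the drawing marks none as broken outright. As drawn, from left to right, this step is a 1,3-dipolar cycloaddition of a nitrile imine to an alkene.

What is each molecule? The nitrile imine `COC(=O)[C:2]#[N+:9][N-:3]C` is a chain of three atoms. C2 carries the methyl ester group and is triple-bonded to N9, which bears the formal positive charge; N9 is joined to N3, which bears the formal negative charge and a methyl group. The alkene `C=[C:4]=[CH2:8]` is a row of three carbons joined by two double bonds, with C4 as the middle carbon and C8 as a methylene end.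

Which existing bonds change as drawn? C2-N9 drops to a double bond, and C4-C8 drops to a single bond.

What is new in `C=[C:4]1[C:2](C(=O)OC)=[N:9][N:3](C)[CH2:8]1`? It has a neutral five-membered ring, in which C2 keeps its ester group, C4 now bears an exocyclic methylene group, and C8 is a ring methylene bonded to N3.

Gas phase, electronic energies, barriers from the separated molecules; the geometries come from B3LYP-D3(BJ)/def2-SVP. The barrier of this step: 12.5 kcal/mol at B3LYP/def2-SVP; 6.1 kcal/mol at B3LYP-D3(BJ)/def2-SVP; the move, -6.4 kcal/mol. The 175 steps of its class computed alike show -6.6 kcal/mol in the median for that change, eight of ten between -8.0 kcal/mol and -5.7 kcal/mol: this step lies inside that span. The barrier at B3LYP-D3(BJ)/def2-SVP of a next step computed alike is estimated by its barrier at B3LYP/def2-SVP with the class's median added, give or take 1.4 kcal/mol: it held in eight of ten or more of these steps. This step itself: 12.5 kcal/mol at B3LYP/def2-SVP against 6.1 kcal/mol at B3LYP-D3(BJ)/def2-SVP, 6.4 kcal/mol apart; with the median added 5.9 kcal/mol, 0.2 kcal/mol apart: within the allowance. The 175 steps counted include this step.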